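`C[C:4](=[O:8])/[CH:9]=[CH:7]\[O:3][C:1](=O)c1ccoc1>>C/[C:4]([O:8][C:1](=O)c1ccoc1)=[CH:9]/[CH:7]=[O:3]`

`CC(=O)c1ccc([C:1](=O)[O:3]/[CH:7]=[CH:9]\[C:4](C)=[O:8])cc1>>CC(=O)c1ccc([C:1](=O)[O:8]/[C:4](C)=[CH:9]\[CH:7]=[O:3])cc1`

As drawn, from left to right, either reaction is a 1,5-shift of an acyl group between the two oxygens of an enol ester of a 1,3-dicarbonyl compound.

What stays the same in both reactions is the chain: a methyl ketone with carbonyl carbon C4 and carbonyl oxygen O8, then C9, joined by a carbon-carbon double bond to C7, which carries the ester oxygen O3. Each starting molecule is an enol ester, with O3 linking C7 to the ester carbonyl carbon C1. The bond changes are the same for the 3-furyl member and the 4-acetylphenyl member. The new bond O8-C1 forms and O3-C1 breaks. Along the chain, C4-C9 rises to a double bond and C7-O3 rises to a double bond, while O8-C4 drops to a single bond and C9-C7 drops to a single bond.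

The one group that differs sits directly on C1, an atom that forms one bond and breaks one. In the 3-furyl member it is a furan ring, bound to C1 through the ring carbon one carbon removed from the ring oxygen. In the 4-acetylphenyl member it is a benzene ring, with an acetyl group para to C1. No bond of either ring forms or breaks as drawn. Each product is an enol ester of an aldehyde: C7 and O3 now make up the aldehyde group, C4 carries the methyl group, and O8 links C4 to the ester carbonyl at C1, which still bears its ring.

Both levels use one set of geometries, optimised at B3LYP-D3(BJ)/def2-SVP; all barriers here are electronic energies in the gas phase; at 1.0 kcal/mol or less a gap counts as too close to call; the zero of both barriers is the reactant at its lowest located minimum.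

At B3LYP-D3(BJ)/def2-SVP the barrier is 20.7 kcal/mol for the 3-furyl member and 18.9 kcal/mol for the 4-acetylphenyl member; the gap is 1.8 kcal/mol, and the lower barrier is the 4-acetylphenyl member's.

The barriers at ωB97M-V/def2-TZVP are 22.4 kcal/mol for the 3-furyl member and 20.0 kcal/mol for the 4-acetylphenyl member; the gap is 2.4 kcal/mol, and the lower barrier is the 4-acetylphenyl member's.

The 3-furyl member's barrier moves by +1.7 kcal/mol from B3LYP-D3(BJ)/def2-SVP to ωB97M-V/def2-TZVP, the 4-acetylphenyl member's by +1.1 kcal/mol: the gap (the 4-acetylphenyl member's barrier less the 3-furyl member's) goes from -1.8 kcal/mol to -2.4 kcal/mol and so moves by 0.6 kcal/mol.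

Across 311 counted pairs of 235 reactions in this class, by size, the median move is 1.9 kcal/mol for a barrier and 0.4 kcal/mol for a gap, and eight gaps of ten move by 0.8 kcal/mol or less; where the gap is called at B3LYP-D3(BJ)/def2-SVP, in 175 pairs, the order holds at ωB97M-V/def2-TZVP in 146, turns in none and is too close to call in 29; the count takes in this pair too.

Turning to a further pair of the class, the gap at B3LYP-D3(BJ)/def2-SVP carries over to ωB97M-V/def2-TZVP as it is, within 0.8 kcal/mol in eight cases of ten; against a gap's 0.4 kcal/mol, a barrier's own median move is 1.9 kcal/mol: twice as much or more; how true either level is lies outside these numbers.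

Here the gap moves by 0.6 kcal/mol, which is within the allowance of 0.8 kcal/mol; and the order stands: the lower barrier is the 4-acetylphenyl member's at B3LYP-D3(BJ)/def2-SVP and at ωB97M-V/def2-TZVP.

How often such an estimate holds was counted on some computed cases of the class; for further cases it may hold less often.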